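`CC(=O)c1ccc([C:6](=O)[O:8]/[CH:7]=[CH:9]\[C:4](C)=[O:2])cc1>>CC(=O)c1ccc([C:6](=O)[O:2]/[C:4](C)=[CH:9]\[CH:7]=[O:8])cc1`

`C[C:4](=[O:2])/[CH:9]=[CH:7]\[O:8][CH:6]=O>>C/[C:4]([O:2][CH:6]=O)=[CH:9]/[CH:7]=[O:8]`

The pair shown is made of two reactions of a single class: each time, from left to right as drawn, a 1,5-shift of an acyl group between the two oxygens of an enol ester of a 1,3-dicarbonyl compound.

The 4-acetylphenyl member and the hydrogen member have the same five-atom chain, O8, C7, C9, C4, O2, with a methyl group on C4 and one hydrogen each on C7 and C9. Both also have the same acyl carbon, C6, with its own carbonyl oxygen. On the left-hand side of each reaction stands an enol ester with C6 on O8, and O2 is a ketone oxygen on C4. On the right-hand side stands an isomeric enol ester with C6 on O2, and O8 is an aldehyde oxygen on C7. The right-hand side has the new bond O2-C6, and the bond O8-C6 is gone. C4-C9 rises to a double bond, and C7-O8 rises to a double bond. O2-C4 drops to a single bond, and C9-C7 drops to a single bond. The one group changed from member to member stands on C6. The 4-acetylphenyl member has a benzene ring there, joined to C6 through one ring carbon and bearing an acetyl group at the para position. The hydrogen member has a hydrogen atom there. On both sides of each reaction, the group sits directly on C6, an atom whose bonds change. The acetyl group of the 4-acetylphenyl member lies further off, across the ring.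

Lower means further towards the negative; at 1.0 kcal/mol or less apart, two reaction energies are too close to call; the same structures, those optimised at B3LYP-D3(BJ)/def2-SVP, are used at both levels; the reaction energies compared are electronic ones, for the gas phase; a reaction energy is, for both members, the difference between the reactant and the product, each at its lowest located minimum, left-hand side subtracted from right-hand side.

The reaction energies at B3LYP-D3(BJ)/def2-SVP are 3.5 kcal/mol (the 4-acetylphenyl member) and 2.7 kcal/mol (the hydrogen member): too close to call, the difference being 0.8 kcal/mol.

At B3LYP-D3(BJ)/def2-TZVP the 4-acetylphenyl member shows a reaction energy of 4.8 kcal/mol, the hydrogen member one of 2.5 kcal/mol; the hydrogen member's reaction energy is the lower of the two, by 2.3 kcal/mol.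

On paper, the hydrogen member's reaction forwards and the 4-acetylphenyl member's backwards add up to an exchange, whose energy is the hydrogen member's reaction energy less the 4-acetylphenyl member's.

Putting B3LYP-D3(BJ)/def2-TZVP in place of B3LYP-D3(BJ)/def2-SVP shifts the 4-acetylphenyl member's reaction energy by +1.3 kcal/mol and the hydrogen member's by -0.2 kcal/mol; with its sign, the difference is -0.8 kcal/mol before and -2.3 kcal/mol after the change, 1.5 kcal/mol apart.

From 233 reactions of this class 309 pairs were formed and counted: this change of level shifts a reaction energy by 0.4 kcal/mol and the difference within a pair by 0.2 kcal/mol, median sizes; in eight pairs out of ten the difference changes by at most 1.0 kcal/mol; for the 83 pairs that can be ranked at B3LYP-D3(BJ)/def2-SVP, the ranking at B3LYP-D3(BJ)/def2-TZVP is the same in 58, reversed in none and too close to call in 25; the pairs counted for the class include this pair.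

For a pair of the class that was not counted, no correction is applied: the difference at B3LYP-D3(BJ)/def2-SVP is taken over at B3LYP-D3(BJ)/def2-TZVP, and eight times out of ten that misses by 1.0 kcal/mol or less; in 58 of the 83 ranked pairs the lower member stays the same; for a single reaction energy the median shift is 0.4 kcal/mol: at least twice a difference's 0.2 kcal/mol; agreement between the two settings is counted; the accuracy of either level is a separate matter.

For this pair the rule is off by 1.5 kcal/mol, a miss outside the 1.0 kcal/mol that covers eight pairs in ten; and a ranking is possible at B3LYP-D3(BJ)/def2-TZVP (the hydrogen member lower) but not at B3LYP-D3(BJ)/def2-SVP.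

How often such an estimate holds was counted on some computed cases of the class; for further cases it may hold less often.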